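`[CuH:3]<-1<-2(<-[P](C(C)C)(C(C)C)CC[P]1(C(C)C)C(C)C)<-[CH:1](=[CH2:2]2)Cc1cc(/C=C/C(/C=C/c2cc(ccc2Br)F)=O)ccc1OC`

H3, the alkene C1-C2 and two phosphorus atoms sit on Cu3, and that is where the answer to your question, what moves here, begins. Here is the step you asked about, a copper hydride alkene complex turning into an alkyl copper: `[CuH:3]<-1<-2(<-[P](C(C)C)(C(C)C)CC[P]1(C(C)C)C(C)C)<-[CH:1](=[CH2:2]2)Cc1cc(/C=C/C(/C=C/c2cc(ccc2Br)F)=O)ccc1OC>>[Cu:3]<-1(<-[P](C(C)C)(CC[P]1(C(C)C)C(C)C)C(C)C)[CH2:2][CH2:1]Cc1cc(ccc1OC)/C=C/C(=O)/C=C/c1cc(F)ccc1Br`

What do the marks in the drawing stand for? Arrows mark atoms through which ligands lend electrons to the metal, and arrows from neighbouring carbons stand for one side-on hold. Which ligand holds the metal? At the start Cu3 holds bis(diisopropylphosphino)ethane. The alkene belongs to the large organic ligand: C2 is its end carbon, and a methylene group joins C1 to an aromatic ring. That ring also bears a methoxy group and a divinyl ketone chain, which ends in a second aromatic ring carrying bromine and fluorine.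

What kind of step is this? The step is the shift of a hydride from copper to the inner carbon of a bound alkene. Which atoms move? As the drawing has it, C1-H3 forms while Cu3-H3 and Cu3-C1 break.

The drawing still leaves some questions open. Which way round does the alkene add? The direction of addition was set by the drawing and not chosen by the calculation, and the direction that puts Cu3 on C1 is not told here. Could the ketone chain react instead? No other reactive group of the molecule was tested. Where does this step sit in the catalytic cycle? This is a single step of the cycle, from a complex treated as formed. Which spin state applies? The complex was computed as a singlet throughout.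

Energies and geometries were taken from the neural network potential OrbMol v2; the potential was trained to reproduce ωB97M-V/def2-TZVPD, and a small network, taught at that level on copper hydride insertions that leave copper on the inner carbon and on like steps at other metals, but on none that leave copper on the end carbon, corrected both geometries and energies.

Now read the shape along the path, beginning with the hydrogen on the metal. Cu3-H3 is 1.60 Å in the first minimum and 1.61 Å at the saddle point. Cu3-C1 is 2.21 Å in the first minimum and 2.10 Å in the transition state. Turn next to the alkene carbons. In the first minimum C1-C2 is 1.36 Å, at the saddle point 1.43 Å. Then look at the bond that H3 is making. C1-H3 is 1.64 Å in the transition structure. In the second minimum, Cu3 is bonded to C2, and C1 has become a carbon of the alkyl chain. No bond lengths are quoted for the end, as too few were checked.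

Last come the energies. Barriers are counted from the first minimum, as gas-phase electronic energy. The step needs a climb of 9.8 kcal/mol to the saddle point. The path began from a single initial conformer. The end lies 15.3 kcal/mol below the start. Zero-point energy is missing from the electronic energies, while a hydrogen moves in this step.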